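`C[C:8](=[O:2])[C:3](c1ccccn1)=[C:9]=[O:7].C[C:1]#[CH:10]`

Start with what sits around the reacting atoms. In the left-hand partner, C8 is a ketone carbon with a methyl group and the oxygen O2 on it. Its neighbour C3 carries a pyridyl ring and is double-bonded to C9, the middle carbon of the ketene, which has O7 on its other side. In the alkyne, C1 carries a methyl group and C10 carries a hydrogen. The reaction as drawn is `C[C:8](=[O:2])[C:3](c1ccccn1)=[C:9]=[O:7].C[C:1]#[CH:10]>>C[c:8]1[o:2][cH:10][c:1](C)[c:9](=[O:7])[c:3]1-c1ccccn1`. As drawn, from left to right, this step is a [4+2] cycloaddition of an alpha-oxoketene with an alkyne to a 4H-pyran-4-one. Two bonds form: O2-C10 and C9-C1. The product carries a six-membered ring. In the drawing, O2-C8 drops to a single bond, C3-C9 drops to a single bond and C8-C3 rises to a double bond, while the triple bond between C10 and C1 ends as a double bond. O7 stays outside the ring as a carbonyl oxygen on C9.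

The forecaster reasoned that C9 would be by far the most electrophilic site. It reasoned, probably mistakenly, that the methyl group on C1 should make C1 the better carbon to meet C9; a methyl group usually makes the far carbon of an alkyne, here C10, the more nucleophilic one. The forecaster judged that O2 would be a poor nucleophile toward C10, so the O2-C10 bond should lag well behind C9-C1. The forecaster pictured C1 meeting C9 and O2 closing onto C10 only after the saddle point. It concluded that the path would run in two stages with a central transition state. The forecaster argued that the alkyne should be a reluctant partner and that the ketene should be very reactive, and it judged the barrier from the balance of those two.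

Now for the calculation. What follows is electronic energy at B3LYP-D3(BJ)/def2-SVP in the gas phase wherever nothing else is named, with each barrier counted from the complex of the two partners. By bond order is meant the Wiberg bond order in the IAO basis.

Where does the transition state lie? The transition state comes at 34% of the stretch of the path in which the bonds change. The bonds to look at there are C9-C1 and O2-C10: at 34% of the stretch of the path in which the bonds change the electronic energy at B3LYP-D3(BJ)/def2-SVP in the gas phase is 22.8 kcal/mol above the complex of the two partners, with O2-C10 at 2.18 Å (bond order 0.20), C9-C1 at 2.05 Å (0.36). C9-C1 is further along than O2-C10 at the transition state. On the position of this saddle point: the blind forecast that the transition state would be central does not hold: judged by how far the bond changes have come at the transition state, 26% on average (under 40% early, over 60% late), the transition state is early; the per cent of the stretch says where it lies on the way, which is another measure.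

How high is the climb? The climb comes out as a 29.5 kcal/mol barrier in electronic energy above the complex of the two partners at ωB97M-V/def2-TZVP//B3LYP-D3(BJ)/def2-SVP in the gas phase. The path's own figure is a 22.8 kcal/mol barrier in electronic energy above the complex of the two partners at B3LYP-D3(BJ)/def2-SVP in the gas phase. The blind forecast of 22.0 kcal/mol for the barrier in electronic energy above the complex of the two partners at B3LYP-D3(BJ)/def2-SVP in the gas phase came out 0.8 kcal/mol too low, which counts as a hit.

Do C9-C1 and O2-C10 change one after the other? The blind forecast that C9-C1 would change before O2-C10 along the path has the numbers leaning in its favour: they put C9-C1 ahead, though not by enough on every measure for a firm call. C9-C1 reaches half of its change at 44% of the stretch of the path in which the bonds change, and O2-C10 reaches half of its change at 56% of that stretch. As for the shape of the path, the blind forecast that the path would run in two stages does not hold: along the path the bonds change in one stage.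

Take the same two bonds again, O2-C10 and C9-C1: at 98% of the stretch of the path in which the bonds change the electronic energy at B3LYP-D3(BJ)/def2-SVP in the gas phase is 35.9 kcal/mol below the complex of the two partners, with O2-C10 at 1.41 Å (bond order 1.02), C9-C1 at 1.49 Å (1.00). At 98% of that stretch the path is not yet at its end: the energy there lies 23.3 kcal/mol above the minimum at the product end of the path. The calculation gives a reaction energy of -59.2 kcal/mol in electronic energy between the minima at the two ends of the path at B3LYP-D3(BJ)/def2-SVP in the gas phase.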